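`[Au+:3]<-1(<-[C:4]2N(C=CN2c2c(C)cc(C)cc2C)c2c(C)cc(C)cc2C)<-[C:2](#[C:5]1c1cn([C@H]2S[C@@H](CO)[C@@H]2CO)c(nc1[NH2:1])=O)C`

Our organic partner is a pyrimidinone nucleoside with a propynyl arm, and that alkyne sits side-on on gold Au3 through C5 and C2: `[Au+:3]<-1(<-[C:4]2N(C=CN2c2c(C)cc(C)cc2C)c2c(C)cc(C)cc2C)<-[C:2](#[C:5]1c1cn([C@H]2S[C@@H](CO)[C@@H]2CO)c(nc1[NH2:1])=O)C>>[Au:3]([C:5]1=[C:2]([NH2+:1]c2nc(=O)n(cc21)[C@H]1S[C@H]([C@@H]1CO)CO)C)<-[C:4]1N(c2c(C)cc(C)cc2C)C=CN1c1c(C)cc(cc1C)C`. The step is the closure of a five-membered ring by a neighbouring heteroatom on a gold-bound alkyne. At the start Au3 bears a dimesityl imidazolylidene carbene. OrbMol v2 (a neural network potential) provided energies and geometries. The complex carries one positive charge overall, with no counterion.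

On the nucleoside, the amino nitrogen N1 sits on the ring carbon beside the one carrying C5, and C2 carries a methyl group. The ring nitrogen next to the carbonyl carries a four-membered sulfur ring with two hydroxymethyl groups. By the drawing, C2-N1 forms while Au3-C2 breaks. The end form in the drawing has a new ring fused to the pyrimidinone, built from N1, C2, C5 and two pyrimidinone carbons. N1 carries two hydrogens and the positive sign, and Au3 sits on C5 with its carbene still attached.

The drawing leaves several things open. How far has N1 come toward C2 at the transition state, and how much of its hold on C2 has Au3 kept there? Does C5 stay on the metal as the ring shuts? What happens to the alkyne bond and to the line through gold? What does all this cost?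

C2-N1 is 2.19 Å in the transition state and 1.52 Å at the end. Au3-C2 runs from 2.24 Å through 2.74 Å in the transition structure to 3.03 Å. Au3-C5 goes from 2.23 Å through 2.07 Å at the saddle to 2.04 Å. C5-C2 reads 1.27 Å at the saddle, against 1.23 Å at the start and 1.34 Å at the end. The angle Au3-C5-C2 goes from 74° at the start to 108° at the transition state and to 127° at the end. The angle C4-Au3-C5 is 178° both at the saddle point and at the end.

OrbMol v2 approximates ωB97M-V/def2-TZVPD; a small network taught at that level on like steps corrected the electronic energies. The electronic energies hold no zero-point energy. The measure is gas-phase electronic energy, from the starting form. This step has an activation barrier of 19.3 kcal/mol. The barrier rests on a single initial conformer. Counted from the start, the final form is 1.7 kcal/mol higher. The end form has a return barrier of 17.6 kcal/mol.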